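`CC(C)/[CH:3]=[S+:2]/[O-:6].Clc1cccc([CH:5]=[CH2:4])c1>>CC(C)[C@H:3]1[S:2][O:6][C@H:5](c2cccc(Cl)c2)[CH2:4]1`

`CC(C)/[CH:3]=[S+:2]/[O-:6].CN(C)C(=O)[CH:5]=[CH2:4]>>CC(C)[C@H:3]1[S:2][O:6][C@H:5](C(=O)N(C)C)[CH2:4]1`

One class holds both reactions shown: taken from left to right as drawn, either one is a 1,3-dipolar cycloaddition of a sulfine (a thiocarbonyl oxide) to an alkene.

Both reactions start from the same sulfine: an isopropyl group on C3, a double bond from C3 to S2, and O6 on S2, with the positive charge drawn on S2 and the negative charge on O6. Both alkenes end in a methylene carbon, C4, double-bonded to C5. The left-hand side of each reaction holds these two separate molecules. The right-hand side holds one molecule, with a saturated five-membered ring running C3, S2, O6, C5, C4 and back to C3, and with no formal charges.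

The right-hand side has two bonds that the left-hand side lacks: C3-C4 forms, and O6-C5 forms. C3-S2 drops to a single bond, and C4-C5 drops to a single bond.

The one group that changes sits on C5. In the 3-chlorophenyl member, a ring carbon of a benzene ring is bonded to C5, and the chlorine stands further off on that ring. In the dimethylcarbamoyl member, a carbonyl carbon is bonded to C5, and that carbon also carries a nitrogen with two methyl groups. On both sides of each reaction, the group stands directly on an atom whose bonds change: on the left-hand side C5 is an alkene carbon, and on the right-hand side it is the ring carbon bonded to O6.

Both reaction energies are defined alike: the difference between the separate, relaxed molecules of the two sides, with the left-hand side subtracted; structures are not part of the comparison: reactants and products are those optimised at B3LYP-D3(BJ)/def2-SVP for both levels; neither the kind of energy nor the medium changes: each number is an electronic reaction energy in the gas phase; reaction energies are ranked with their signs, the more negative being the lower, and not ranked at 1.0 kcal/mol or less apart. At M06-2X/def2-TZVP, -36.0 kcal/mol is computed as the reaction energy of the 3-chlorophenyl member, -39.1 kcal/mol as that of the dimethylcarbamoyl member; the two differ by 3.1 kcal/mol, with the dimethylcarbamoyl member the lower. At ωB97M-V/def2-TZVP the reaction energy of the 3-chlorophenyl member is -35.6 kcal/mol and that of the dimethylcarbamoyl member -38.2 kcal/mol; the dimethylcarbamoyl member's reaction energy is the lower of the two, by 2.6 kcal/mol. Subtracting the 3-chlorophenyl member's reaction energy from the dimethylcarbamoyl member's gives the energy of a formal exchange: the dimethylcarbamoyl member's reaction forwards, the 3-chlorophenyl member's backwards. As the level changes, the 3-chlorophenyl member's reaction energy shifts by +0.4 kcal/mol, the dimethylcarbamoyl member's by +0.9 kcal/mol; that takes the difference from -3.1 kcal/mol to -2.6 kcal/mol: a change of 0.5 kcal/mol. The count for this class covers 480 pairs built from 376 reactions: signs aside, the median is 0.6 kcal/mol for a reaction energy's shift and 0.3 kcal/mol for a difference's change, and 0.7 kcal/mol bounds the change in eight pairs out of ten; a lower member is named at M06-2X/def2-TZVP in 354 pairs; at ωB97M-V/def2-TZVP that member stays lower in 334, gives way in none, and the call is too close in 20; that count includes this pair. On a further pair from this class, the difference at ωB97M-V/def2-TZVP can be put equal to the one at M06-2X/def2-TZVP, a rule that is off by 0.7 kcal/mol or less eight times out of ten; the lower member stays the lower in 334 of 354 pairs that can be ranked; single reaction energies are shifted at least twice as much, 0.6 kcal/mol against 0.3 kcal/mol in the median; the 0.7 kcal/mol reflects how the differences scatter, not how accurate either level is. This pair: a change of 0.5 kcal/mol in the difference, within the 0.7 kcal/mol that covers eight pairs in ten; the dimethylcarbamoyl member stays the lower member, at M06-2X/def2-TZVP and at ωB97M-V/def2-TZVP.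

How often such an estimate holds was counted on some computed cases of the class; for further cases it may hold less often.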